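Eyes on the board, please: `CC(C)O[C:10]1=[C:1](C#N)[C:5](=[O:2])[C:4](=[O:6])[O:7]1>>CC(C)O[C:10]([C:1](C#N)=[C:5]=[O:2])=[O:7].[C-:4]#[O+:6]`.

On seeing these structures the forecaster thought of the very stable diatomic that this ring would give up. The step drawn here, read from left to right, is a loss of carbon monoxide from a furan-2,3-dione to an alpha-oxoketene.

What can you read off the drawing yourself? The ring has five atoms: O7, C10, C1, C5 and C4. C4 carries O6, C5 carries O2, C1 carries the cyano group and C10 carries the isopropoxy group. Two bonds break, O7-C4 and C4-C5, and both of them sit at C4. That carbon leaves with O6 as carbon monoxide. C5 ends up as the central ketene carbon bearing O2, and O7 stays on C10 as the carbonyl oxygen of an ester group. In the fragment that remains, O7-C10 rises to a double bond, C1-C10 drops to a single bond and C5-C1 rises to a double bond, while in the departing carbon monoxide C4-O6 rises to a triple bond.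

How high should the climb be? The forecaster reasoned that the stable diatomic and the conjugated ketene would lower the barrier. It reasoned that the cyano group and the isopropoxy oxygen would both help as well. The forecaster pictured charge flowing from the isopropoxy oxygen through C10 and C1 toward the forming ketene. The cyano group should accept charge at C1, and both ends of the saddle point would then be stabilized.

And the geometry? The forecaster expected C4-C5 to be the bond that had gone furthest, because cleaving it would turn the dicarbonyl unit into the ketene. It reasoned that O7-C4 would trail as a stretched single bond that would help hold the departing carbon monoxide. The forecaster concluded that one bond running ahead of the other with the ketene still unfinished would put the saddle point in the middle of the path.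

Now you can turn to the calculation. One convention: unless the sentence names something else, read every energy as electronic energy at B3LYP-D3(BJ)/def2-TZVP on geometries from B3LYP-D3(BJ)/def2-SVP in the gas phase and every barrier as measured from the minimum at the reactant end of the path.

So how high is the climb? For this loss of carbon monoxide the calculation finds a barrier that comes to 16.6 kcal/mol above the minimum at the reactant end of the path, in electronic energy at B3LYP-D3(BJ)/def2-TZVP//B3LYP-D3(BJ)/def2-SVP in the gas phase. The blind forecast of 30.0 kcal/mol for the barrier in electronic energy above the minimum at the reactant end of the path at B3LYP-D3(BJ)/def2-TZVP//B3LYP-D3(BJ)/def2-SVP in the gas phase was 13.4 kcal/mol too high. The energy balance of the step comes out as a reaction energy of 5.8 kcal/mol between the minima at the two ends of the path, in electronic energy at B3LYP-D3(BJ)/def2-TZVP//B3LYP-D3(BJ)/def2-SVP in the gas phase.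

What about the two breaking bonds? Take the carbon-oxygen bond: the computed path carries O7-C4 at 1.43 Å at the reactant end of the path and O7-C4 at 2.15 Å at the transition state. The forecast of 1.75 Å for O7-C4 was 0.40 Å too short. Then take the carbon-carbon bond: the optimised geometries have C4-C5 at 1.56 Å at the reactant end of the path and C4-C5 at 2.06 Å at the transition state. The forecast of 2.05 Å for C4-C5 was 0.01 Å too short, which counts as a hit.

Lengths are one measure, and what does the electronic structure add? A word on terms: by bond order is meant the Wiberg bond order in the IAO basis, by charge the IAO charge, at B3LYP-D3(BJ)/def2-SVP. The two breaking bonds carry a bond order of 0.19 for O7-C4 at the transition state and a bond order of 0.37 for C4-C5. In the fragment that remains you find a bond order of 1.58 for O7-C10, a bond order of 1.38 for C5-C1 and a bond order of 1.06 for C1-C10. The two carbonyl units show a bond order of 2.43 for C4-O6 and a bond order of 1.98 for C5-O2.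

How far has each breaking bond come? O7-C4 has made 79% of its change in bond order, and C4-C5 has made 58% of its change in bond order. O7-C4 is further along than C4-C5 at the transition state. The blind forecast that C4-C5 would have gone furthest does not hold. The pair comes with a synchronicity of 0.84 at the transition state. The path has a single stage. On average the two breaking bonds stand at 69% of their change in bond order at the transition state.

Where on the path does that put the saddle point? The blind forecast that the transition state would be central does not hold: the saddle point is late.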